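Question: how high is the barrier of the step below, and what is its reaction energy, at each of four levels of theory?

As drawn, the step is `CC[C:6](=O)[O:9]/[CH:5]=[N:4]/c1ccc(F)cc1>>CC[C:6](=O)[N:4](c1ccc(F)cc1)[CH:5]=[O:9]`. On the left, C6 is the carbonyl carbon of a propanoyl group and is bonded to O9. O9 bridges C6 and C5, C5 carries one hydrogen and is doubly bonded to N4, and N4 carries the fluorine-bearing aryl ring. On the right, N4 carries three carbon groups: the aryl ring, the propanoyl group and the formyl group, whose carbon is C5. Reading from left to right, N4-C6 forms and O9-C6 breaks. C5-O9 rises to a double bond, and C5-N4 drops to a single bond.

As drawn, from left to right, this step is a Mumm rearrangement.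

How high is the saddle point between these two structures, and how much energy separates them? How far does each number stand from that of the level used for the geometries?

The saddle point and the minima on both sides were optimised at B3LYP-D3(BJ)/def2-SVP, and each other level here is a single point on those geometries. Here the level is B3LYP-D3(BJ)/def2-SVP in the gas phase, energies are told in electronic energy and a barrier is measured from the reactant at its lowest located minimum, save where something else is named. For the saddle point, the calculation arrives at a barrier that comes to 22.2 kcal/mol in electronic energy above the reactant at its lowest located minimum at B3LYP-D3(BJ)/def2-SVP in the gas phase. The two ends of the step are separated by a -13.7 kcal/mol reaction energy in electronic energy between the reactant and the product, each at its lowest located minimum at B3LYP-D3(BJ)/def2-SVP in the gas phase.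

The next level keeps the basis set of the geometries. The saddle point here stands at a barrier that comes to 25.0 kcal/mol in electronic energy above the reactant at its lowest located minimum at B3LYP/def2-SVP//B3LYP-D3(BJ)/def2-SVP in the gas phase. With B3LYP-D3(BJ)/def2-SVP as the reference, B3LYP/def2-SVP//B3LYP-D3(BJ)/def2-SVP gives a barrier, counted from the reactant at its lowest located minimum, that is 2.8 kcal/mol higher, in electronic energy in the gas phase. The step as a whole carries a -10.0 kcal/mol reaction energy in electronic energy between the reactant and the product, each at its lowest located minimum at B3LYP/def2-SVP//B3LYP-D3(BJ)/def2-SVP in the gas phase.

A further level then brings a functional and a basis set of its own. On the same geometries, the step shows a barrier that comes to 27.7 kcal/mol in electronic energy above the reactant at its lowest located minimum at M06-2X/6-31G(d)//B3LYP-D3(BJ)/def2-SVP in the gas phase. With B3LYP-D3(BJ)/def2-SVP as the reference, M06-2X/6-31G(d)//B3LYP-D3(BJ)/def2-SVP gives a barrier, counted from the reactant at its lowest located minimum, that is 5.5 kcal/mol higher, in electronic energy in the gas phase. Between the two ends lies a -11.0 kcal/mol reaction energy in electronic energy between the reactant and the product, each at its lowest located minimum at M06-2X/6-31G(d)//B3LYP-D3(BJ)/def2-SVP in the gas phase.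

The last level again brings a functional and a basis set of its own. On those geometries, the step comes out with a barrier that comes to 23.7 kcal/mol in electronic energy above the reactant at its lowest located minimum at ωB97X-D/6-311+G(d,p)//B3LYP-D3(BJ)/def2-SVP in the gas phase. With B3LYP-D3(BJ)/def2-SVP as the reference, ωB97X-D/6-311+G(d,p)//B3LYP-D3(BJ)/def2-SVP gives a barrier, counted from the reactant at its lowest located minimum, that is 1.5 kcal/mol higher, in electronic energy in the gas phase. The step closes with a -14.8 kcal/mol reaction energy in electronic energy between the reactant and the product, each at its lowest located minimum at ωB97X-D/6-311+G(d,p)//B3LYP-D3(BJ)/def2-SVP in the gas phase.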